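How high is the barrier when this pyridine sulfenic acid adds to the alkyne, and what should I allow for on a next step of the same kind?

Begin with the groups on the reacting atoms in the drawing: `C[C:2]#[CH:6].c1cncc([S:4][OH:7])c1>>C/[CH:2]=[CH:6]/[S@@:4](c1cccnc1)=[O:7]`. In `[CH:6]#[C:2]C`, C2 carries a methyl group, C6 carries one hydrogen, and a triple bond joins these two carbons. In `[OH:7][S:4]c1cccnc1`, S4 sits on a carbon of the pyridine ring, with one ring carbon between it and the ring nitrogen. S4 is also bonded to O7, which bears H7.

As drawn, from left to right, this step is a syn addition of a sulfenic acid to an alkyne over five centres, giving the vinyl sulfoxide.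

Two bonds form and one breaks. O7-H7 breaks, and the former H7 is bound to C2 through the new bond C2-H7. C6-S4 forms at the alkyne carbon that carries the one hydrogen. C2-C6 drops to a double bond. The sulfur-oxygen single bond of the acid is drawn double in `C/[CH:2]=[CH:6]/[S@:4](=[O:7])c1cccnc1`, where S4 bears the ring, O7 and C6, and C2 bears the methyl group and the former H7. The methyl group and S4 are drawn on opposite sides of the new double bond.

Barriers from the separated molecules, in electronic energy, in the gas phase, on geometries optimised at B3LYP-D3(BJ)/def2-SVP. This step's barrier is 17.8 kcal/mol at B3LYP/def2-SVP and 12.3 kcal/mol at B3LYP-D3(BJ)/def2-SVP: it moves by -5.5 kcal/mol. The moves of 338 steps computed alike in its class have the median -6.4 kcal/mol; eight of ten moves range from -9.1 kcal/mol to -5.1 kcal/mol: this step lies inside that span. The B3LYP-D3(BJ)/def2-SVP barrier of a next step computed alike is estimated from its B3LYP/def2-SVP barrier by adding the class's median, and 2.7 kcal/mol is the allowance: in the class itself that held for eight of ten or more of the steps. The bare distance between this step's two barriers is 5.5 kcal/mol; counting the median in, the sum is 11.4 kcal/mol, the distance 0.9 kcal/mol: within the allowance. This step is itself among the 338 steps counted.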